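Which bonds change in `Br[C:1]#[CH:2].Cl[B:6](Cl)[Cl:8]>>Cl[B:6](Cl)/[CH:2]=[C:1](/Br)[Cl:8]`, and what should I allow for on its barrier?

The bonds to be made are C2-B6 and C1-Cl8, and the bond to be broken is B6-Cl8. As drawn, from left to right, this step is a haloboration of an alkyne, boron and the halogen adding to one side over four centres. The first molecule is bromoethyne, `[CH:2]#[C:1]Br`: C1 and C2 are joined by a triple bond, C1 carries the bromine and C2 carries the terminal hydrogen. The second molecule is boron trichloride, `Cl[B:6](Cl)[Cl:8]`: B6 holds three chlorines, and Cl8 is the one that reacts. Both molecules are neutral as drawn. In the product, `Cl[B:6](Cl)/[CH:2]=[C:1](\[Cl:8])Br`, C2 bears its hydrogen and a dichloroboryl group, C1 bears bromine and Cl8, and C2-C1 is drawn as a double bond.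

Gas phase, electronic energies, barriers from the separated molecules; the geometries come from B3LYP-D3(BJ)/def2-SVP. This step's barrier reads 13.3 kcal/mol at B3LYP-D3(BJ)/def2-SVP and 16.1 kcal/mol at B3LYP-D3(BJ)/def2-TZVP, a move by +2.8 kcal/mol. Computed alike, 87 steps of its class show a median move of +4.1 kcal/mol; the middle eight tenths reach from +2.8 kcal/mol to +5.2 kcal/mol: this step lies at the lower edge of that span. Take what B3LYP-D3(BJ)/def2-SVP gives for the barrier of a next step computed alike, add the class's median, and the result estimates the B3LYP-D3(BJ)/def2-TZVP barrier within an allowance of 1.3 kcal/mol: no fewer than eight of ten counted steps lay within the allowance. Left as it stands, this step's 13.3 kcal/mol at B3LYP-D3(BJ)/def2-SVP lies 2.8 kcal/mol from its barrier at B3LYP-D3(BJ)/def2-TZVP; the sum comes to 17.4 kcal/mol with the median, 1.3 kcal/mol away: within the allowance. This step belongs to the 87 steps counted.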